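Four carbons react here, and the groups on them stand in the drawing of the step: `COc1ccc([C:9]#[N+:3][CH2-:6])cc1.CC(=O)[C:8]#[CH:1]>>COc1ccc([C:9]2=[N:3][CH2:6][CH:1]=[C:8]2C(C)=O)cc1`. The step drawn here, read from left to right, is a 1,3-dipolar cycloaddition of a nitrile ylide to an alkyne.

On the left stands the nitrile ylide, `[CH2-:6][N+:3]#[C:9]c1ccc(OC)cc1`, a chain of three heavy atoms, C9, N3 and C6. C9 carries a benzene ring with a methoxy group para to it, and a triple bond links C9 to N3. N3 bears a formal positive charge. C6 is a methylene end with two hydrogens and a formal negative charge. Its partner is the alkyne `[CH:1]#[C:8]C(C)=O`, a methyl ketone. C8 bears the acetyl group, and C1, at the other end of the triple bond, bears one hydrogen.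

On the right stands a single neutral molecule, `COc1ccc([C:9]2=[N:3][CH2:6][CH:1]=[C:8]2C(C)=O)cc1`, with no formal charges. Its ring has five members: four carbons and one nitrogen. C9-C8 is a new bond, and it joins the carbon with the benzene ring to the carbon with the acetyl group. C6-C1 is also a new bond, and it joins the methylene end to the carbon with the hydrogen. No link between two atoms is gone. C8-C1, triple on the left, is drawn as a double bond in the ring, with the acetyl group on C8. The carbon-nitrogen triple bond of the ylide is likewise drawn double on the right. N3 is now an imine nitrogen, and a single bond joins it to C6.

Each reaction energy is taken between the separate, relaxed molecules of the two sides; the geometries come from B3LYP-D3(BJ)/def2-SVP and stay the same at both levels; the energies are electronic, in the gas phase. This step's reaction energy reads -83.7 kcal/mol at B3LYP/def2-SVP and -92.2 kcal/mol at B3LYP-D3(BJ)/def2-SVP, a shift of -8.5 kcal/mol. Over 296 counted steps of this class, the shift has its median at -7.3 kcal/mol; -9.4 kcal/mol to -5.8 kcal/mol holds eight of ten; this step is among those counted and lies inside that span. For a further step of this class, the estimate of the reaction energy at B3LYP-D3(BJ)/def2-SVP is the value at B3LYP/def2-SVP less 7.3 kcal/mol, usually to within 2.1 kcal/mol, as far as that span reaches from the median; that margin is on the change of level alone. Applied to this step, the rule turns -83.7 kcal/mol into -91.0 kcal/mol (less 7.3 kcal/mol); at B3LYP-D3(BJ)/def2-SVP the calculation gives -92.2 kcal/mol; the difference, 1.2 kcal/mol, is inside the margin.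

How often such an estimate holds was counted on some computed cases of the class; for further cases it may hold less often.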